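`C1CCC([C:4]2=[CH:10][C:1](=[O:8])[C:2](=[O:5])[O:6]2)C1`

A cyclopentyl group on C4, a single hydrogen on C10, and two carbonyl groups side by side at C1 and C2: these are what the drawing places on the atoms of `C1CCC([C:4]2=[CH:10][C:1](=[O:8])[C:2](=[O:5])[O:6]2)C1>>C1CCC([C:4]([CH:10]=[C:1]=[O:8])=[O:6])C1.[C-:2]#[O+:5]`.

The step drawn here, read from left to right, is a loss of carbon monoxide from a furan-2,3-dione to an alpha-oxoketene.

What is the starting molecule? It is a five-membered ring of four carbons and one oxygen. Going round it, O6 is bonded to C4, C4 carries a double bond to C10, C10 is bonded to C1, C1 is bonded to C2, and C2 closes the ring back to O6.

What does each ring atom bear? C4 holds the cyclopentyl group and has no hydrogen. C10 holds its one hydrogen. C1 bears O8 as a ketone oxygen. C2 bears O5 as a carbonyl oxygen and is also bonded to the ring oxygen O6, so C2 and O6 form the ester group of a cyclic ester.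

Which bonds break? Two bonds break, O6-C2 and C2-C1, and both of them end at C2. That carbon has O5 as its one remaining partner, and this pair is the carbon monoxide on the right of the drawing.

Which bonds change their order as drawn? O6-C4 rises to a double bond. C1-C10 rises to a double bond. C10-C4 drops to a single bond. C2-O5, a double bond in the ring, rises to a triple bond in carbon monoxide, where C2 carries a formal negative charge and O5 a formal positive charge.

What is new in the organic product? The ring is open, and one molecule has become two. The chain has a ketone at C4, with O6 as its oxygen and the cyclopentyl group still attached, and a ketene unit at its other end, where C1 holds double bonds to both C10 and O8.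

In this class one molecule passes through the saddle point; level, geometries and harmonic frequencies: B3LYP-D3(BJ)/def2-SVP; an ideal gas, 298.15 K, 1 atm; barriers count from the reactant at its lowest located minimum.

Added here are the changes in zero-point energy and thermal enthalpy and the entropy term, which is minus the temperature times the change in entropy.

This reaction's barrier: 28.0 kcal/mol in electronic energy, 24.0 kcal/mol in free energy; the correction is -4.0 kcal/mol.

The entropy term alone comes to -1.9 kcal/mol: a single molecule keeps its translation and nearly all its rotation on the way to the saddle point.

Four in five of 313 counted reactions of the class show a correction from -4.5 kcal/mol to -3.2 kcal/mol, median -4.0 kcal/mol; here it lies inside that range.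

For a further reaction of the class: its electronic barrier less 4.0 kcal/mol, margin 0.8 kcal/mol: enough in at least four of five counted reactions.

Here: 28.0 kcal/mol less 4.0 kcal/mol leaves 24.0 kcal/mol, against 24.0 kcal/mol computed: 0.0 kcal/mol apart, inside the margin.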